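Groups at the reacting atoms, straight off the drawing: `Fc1ccc([C:4]#[N+:7][CH2-:2])cc1.C1CC1[N:1]=[CH2:6]>>Fc1ccc([C:4]2=[N:7][CH2:2][N:1](C3CC3)[CH2:6]2)cc1`. As drawn, from left to right, this step is a 1,3-dipolar cycloaddition of a nitrile ylide to an imine.

The left side has two molecules. The ylide `[CH2-:2][N+:7]#[C:4]c1ccc(F)cc1` has a para-fluorophenyl ring on C4, and C4 is triple-bonded to N7, which carries the formal plus charge. Next to N7 stands C2, a methylene carbon with the formal minus charge. The ylide's two reacting ends are C4 and C2. The imine `[CH2:6]=[N:1]C1CC1` has a cyclopropyl group on N1, and N1 is double-bonded to C6, a methylene end with two hydrogens and no other group. The imine's two reacting ends are C6 and N1.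

The right side has one molecule, `Fc1ccc([C:4]2=[N:7][CH2:2][N:1](C3CC3)[CH2:6]2)cc1`. Its five-membered ring holds two nitrogens and three carbons. Two bonds are new. C4-C6 joins the aryl-bearing carbon of the ylide to the methylene end of the imine. C2-N1 joins the methylene carbon of the ylide to the imine nitrogen. C6-N1 drops to a single bond. On the right, C4 and N7 share a double bond where the left side has a triple bond. The formal charges on N7 and C2 are gone, and the product is drawn with none. No atom is lost: the product holds every atom of both molecules.

Both reaction energies are differences between the separate, relaxed molecules of the two sides, product side less reactant side; in this class two molecules become one; the geometries, the harmonic frequencies and the energies all come from one level, B3LYP-D3(BJ)/def2-SVP in the gas phase; 298.15 K, every species an ideal gas at 1 atm; the entropy term means minus the temperature times the entropy of the product side less that of the reactant side, so lost entropy shows as a plus. The electronic reaction energy of this step, -63.6 kcal/mol, becomes -44.6 kcal/mol in free energy: the correction amounts to +19.0 kcal/mol. One molecule is left where two moved and turned freely, their lost motion now vibration: the entropy term alone comes to +14.7 kcal/mol; the remaining +4.3 kcal/mol of the correction comes from zero-point energy and thermal enthalpy. Over 30,148 computed steps of every class in which two molecules become one (up to 28 non-hydrogen atoms), the middle one of the corrections is +18.1 kcal/mol; four in five stay between +16.0 kcal/mol and +19.8 kcal/mol; so the rule by the count of molecules reads, for a step of no known class: its electronic reaction energy plus 18.1 kcal/mol, with 2.1 kcal/mol as the margin. The margin is too narrow for some kinds of joining, though, whose correction is only about 15 kcal/mol. In this class by itself 46 steps are counted: a median correction of +19.3 kcal/mol, with four in five from +18.7 kcal/mol to +20.1 kcal/mol; this step lies inside that range. Knowing the class sharpens the estimate: add 19.3 kcal/mol to the electronic reaction energy of a further step to reach the one in free energy, margin 0.8 kcal/mol (how far that range reaches from its median: at least four in five of the counted steps stay within that margin); such a margin covers the correction alone and says nothing of how accurate either reaction energy is. The rule by the count of molecules, worked on this step, gives -45.5 kcal/mol where the calculation has -44.6 kcal/mol: 0.9 kcal/mol apart, inside that rule's margin of 2.1 kcal/mol. With the class known, -63.6 kcal/mol plus 19.3 kcal/mol comes to -44.3 kcal/mol, which leaves 0.3 kcal/mol to the computed -44.6 kcal/mol, inside the class's margin of 0.8 kcal/mol; on this step the class's rule is the closer of the two.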